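Take the step as drawn, `C=[C:9](C)[O:6]C.N/[CH:8]=[CH:1]\N>>C=[C:9](C)[CH:8](N)[CH:1](N)[O:6]C`: C9-C8 and O6-C1 are the bonds to make, and C9-O6 is the bond to break. C1-C8 drops to a single bond in the same step. Reading the two sides the way I read any scheme, the oxygen O6, with its methyl group, starts on C9, the carbon that also carries a methyl group and a methylene end, and it finishes on C1, which carries an amino group. C9 keeps its methyl group and its methylene end, and it ends up joined to C8, which holds the other amino group. Both carbons of the diamino partner stay joined to each other, and the other partner comes apart at its carbon-oxygen bond. C9, C8, C1 and O6 are the atoms in play, and at the saddle point they form a ring of four atoms.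

The saddle point and the minima on both sides were optimised at B3LYP-D3(BJ)/def2-SVP, and every other level here is a single point on those structures. How high is this saddle point above the two starting molecules? And how far does that figure shift when the energies of those same structures are taken at other levels? Unless something else is named, an energy here is an electronic energy at B3LYP-D3(BJ)/def2-SVP in the gas phase, and a barrier is counted from the separated molecules. The step has a barrier of 45.2 kcal/mol in electronic energy above the separated molecules at B3LYP-D3(BJ)/def2-SVP in the gas phase.

The dispersion term is the natural place to start. At B3LYP-D3(BJ)/def2-SVP, in electronic energy, the D3(BJ) dispersion term lowers the barrier, counted from the separated molecules, by 7.6 kcal/mol. With the term left off, the step has a barrier of 52.7 kcal/mol in electronic energy above the separated molecules at B3LYP/def2-SVP//B3LYP-D3(BJ)/def2-SVP in the gas phase.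

The next single point on the same structures gives the step a barrier of 55.3 kcal/mol in electronic energy above the separated molecules at M06-2X/def2-TZVP//B3LYP-D3(BJ)/def2-SVP in the gas phase. Set against B3LYP-D3(BJ)/def2-SVP, M06-2X/def2-TZVP//B3LYP-D3(BJ)/def2-SVP raises the barrier, counted from the separated molecules, by 10.2 kcal/mol, both in electronic energy in the gas phase.

The last single point on those structures gives the step a barrier of 50.7 kcal/mol in electronic energy above the separated molecules at ωB97M-V/def2-TZVP//B3LYP-D3(BJ)/def2-SVP in the gas phase. Set against B3LYP-D3(BJ)/def2-SVP, ωB97M-V/def2-TZVP//B3LYP-D3(BJ)/def2-SVP raises the barrier, counted from the separated molecules, by 5.5 kcal/mol, both in electronic energy in the gas phase.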